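`N[C:4]1=[C:3](O)C[CH:2]=[N:1]O1`

At the saddle point the reacting atoms N1, C2, C3 and C4 form a ring of four atoms, and all the bonds that change lie in it. The reactant `N[C:4]1=[C:3](O)C[CH:2]=[N:1]O1` is a six-membered heterocycle. C4 carries the amino group and is joined to the ring oxygen. C3 carries the hydroxyl group and is joined to a methylene group, which leads on to C2. N1 is doubly bonded to C2 and singly bonded to the ring oxygen. Across this heterocycle two bonds form: C3-C2 closes, and C4-N1 closes as well. C4-C3 drops to a single bond, and C2-N1 drops to a single bond. The product `N[C@:4]12O[N:1]1[C@H:2]1C[C@:3]12O` therefore holds two new three-membered rings: one made of C2, C3 and the methylene carbon, the other made of C4, N1 and the ring oxygen. C2, C3, C4 and N1 make up a four-membered ring between them. Both double bonds of the starting material are gone, and four atoms have become ring junctions.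

The saddle point and the minima on both sides of it were optimised at B3LYP-D3(BJ)/def2-SVP; every other level enters as a single point on those geometries. How high does the barrier of such a step stand, and how much energy separates the two minima? How does each number depend on the level named with it? A convention comes before the numbers: unless something else is named, an energy here is an electronic energy at B3LYP-D3(BJ)/def2-SVP in the gas phase, and a barrier is counted from the minimum at the reactant end of the path. For the climb to the saddle point the calculation finds a barrier of 75.0 kcal/mol in electronic energy above the minimum at the reactant end of the path at B3LYP-D3(BJ)/def2-SVP in the gas phase. The two end points are separated by a reaction energy in electronic energy between the minima at the two ends of the path at B3LYP-D3(BJ)/def2-SVP in the gas phase that comes to 62.0 kcal/mol.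

The next level changes both the density functional and the basis set, and it yields a barrier of 69.8 kcal/mol in electronic energy above the minimum at the reactant end of the path at M06-2X/def2-TZVP//B3LYP-D3(BJ)/def2-SVP in the gas phase. As for the shift, set against B3LYP-D3(BJ)/def2-SVP, M06-2X/def2-TZVP//B3LYP-D3(BJ)/def2-SVP lowers the barrier, counted from the minimum at the reactant end of the path, by 5.1 kcal/mol, both in electronic energy in the gas phase. The product minimum comes with a reaction energy in electronic energy between the minima at the two ends of the path at M06-2X/def2-TZVP//B3LYP-D3(BJ)/def2-SVP in the gas phase that comes to 54.3 kcal/mol.

The third level uses the same basis set as the second, and the computed result is a barrier of 68.2 kcal/mol in electronic energy above the minimum at the reactant end of the path at ωB97M-V/def2-TZVP//B3LYP-D3(BJ)/def2-SVP in the gas phase. Between the two minima stands a reaction energy in electronic energy between the minima at the two ends of the path at ωB97M-V/def2-TZVP//B3LYP-D3(BJ)/def2-SVP in the gas phase that comes to 54.1 kcal/mol. For the barrier, set against B3LYP-D3(BJ)/def2-SVP, ωB97M-V/def2-TZVP//B3LYP-D3(BJ)/def2-SVP lowers the barrier, counted from the minimum at the reactant end of the path, by 6.7 kcal/mol, both in electronic energy in the gas phase.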